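`c1cc[n:4]cc1.C1CC[CH:3]([Br:9])C1`

Bromocyclopentane is a five-membered carbon ring with one bromine on it. That bromine, Br9, sits on C3, which also bears one hydrogen and has a ring methylene group on each side. Pyridine is a six-membered ring with one nitrogen in it. That nitrogen, N4, has a ring carbon on each side and carries no hydrogen. The reaction as drawn is `c1cc[n:4]cc1.C1CC[CH:3]([Br:9])C1>>c1cc[n+:4]([CH:3]2CCCC2)cc1.[Br-:9]`. As drawn, from left to right, this step is a Menshutkin-type alkylation of an azine at nitrogen by an alkyl halide. N4-C3 forms and C3-Br9 breaks. On the right of the arrow N4 carries a positive charge and Br9 stands alone as bromide.

The forecaster judged pyridine a moderate neutral nucleophile and bromide a good leaving group. It expected the two carbon neighbours on C3 to raise the barrier. The forecaster reasoned that the two bonds would change in a single event with no intermediate, so the path should run in one stage. It argued that a neutral nucleophile would have to come close and start the new bond before the carbon-bromine bond loosened. N4-C3 was expected to change before C3-Br9, with charge developing only late. The forecaster reasoned that the ion pair would lie above the complex of the two partners in electronic energy, so the transition state should be late.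

Now the calculation. Barriers are counted from the complex of the two partners; unless something else is named they are given in electronic energy, in a conductor-like polarizable continuum model of acetonitrile, at B3LYP-D3(BJ)/ma-def2-SVP (with p functions on hydrogen); the geometries were optimised in that medium too. Bond orders are Wiberg bond orders in the IAO basis. The atoms to look at are N4, C3 and Br9, and in the calculation at 2% of the stretch of the path in which the bonds change the electronic energy at B3LYP-D3(BJ)/ma-def2-SVP (with p functions on hydrogen) in a conductor-like polarizable continuum model of acetonitrile is 7.0 kcal/mol above the complex of the two partners, with N4-C3 at 2.87 Å (bond order 0.02), C3-Br9 at 2.20 Å (0.81).

Where does the transition state lie? The transition state comes at 41% of the stretch of the path in which the bonds change. For this saddle point the calculation yields a 19.8 kcal/mol barrier in electronic energy above the complex of the two partners at ωB97M-V/def2-TZVP//B3LYP-D3(BJ)/ma-def2-SVP (with p functions on hydrogen) in a conductor-like polarizable continuum model of acetonitrile. The path's own figure is a 14.8 kcal/mol barrier in electronic energy above the complex of the two partners at B3LYP-D3(BJ)/ma-def2-SVP (with p functions on hydrogen) in a conductor-like polarizable continuum model of acetonitrile. The blind forecast of 24.0 kcal/mol for the barrier in electronic energy above the complex of the two partners at B3LYP-D3(BJ)/ma-def2-SVP (with p functions on hydrogen) in a conductor-like polarizable continuum model of acetonitrile came out 9.2 kcal/mol too high.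

How far along is the transition state by its bonds? The blind forecast that the transition state would be late does not hold: the two forming and breaking bonds have made 39% of their change in bond order at the transition state, on average: by that measure (under 40% early, over 60% late) it is early; where it lies on the way, in per cent of the stretch, is another measure.

And do N4-C3 and C3-Br9 change together or one after the other? The blind forecast that N4-C3 would change before C3-Br9 along the path does not hold: along the path C3-Br9 changes before N4-C3. Along the way, C3-Br9 is half changed at 36% of the stretch of the path in which the bonds change, and N4-C3 is half changed at 64% of that stretch. The blind forecast that the path would run in one stage holds: along the path the bonds change in one stage.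

Past the saddle point, attention goes back to N4 and Br9, and at 97% of the stretch of the path in which the bonds change the electronic energy at B3LYP-D3(BJ)/ma-def2-SVP (with p functions on hydrogen) in a conductor-like polarizable continuum model of acetonitrile is 9.1 kcal/mol below the complex of the two partners, with N4-C3 at 1.71 Å (bond order 0.80), C3-Br9 at 3.30 Å (0.02). At 97% of that stretch the path is not yet at its end: the energy there lies 13.7 kcal/mol above the minimum at the product end of the path. The calculation gives a -22.8 kcal/mol reaction energy in electronic energy between the minima at the two ends of the path at B3LYP-D3(BJ)/ma-def2-SVP (with p functions on hydrogen) in a conductor-like polarizable continuum model of acetonitrile. The blind forecast that the ion pair would lie above the complex of the two partners does not hold at this level.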